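Start with what you can read off the drawing: `N=[C:5](N)[NH2:3].C=[CH:9]C>>[H]/N=[C:5](\N)[C:9](=C)C.[NH3:3]`. Sorted by what happens to the bonds, this step stands with steps that start from two molecules, from a public data set, recomputed at one level, in which likewise a carbon-carbon bond forms, a hydrogen-nitrogen bond forms, a carbon-hydrogen bond breaks and a carbon-nitrogen bond breaks. Of a structure only the changing bonds, and which of them have an atom in common, decide on membership; 10 non-hydrogen atoms is the largest member's size. Now look at your two molecules. On the left stands guanidine, and its carbon C5 carries three nitrogens: a doubly bonded imino nitrogen, an unlabelled amino group, and N3, an amino group with two hydrogens. Beside it stands propene. What sits on its reacting carbon? C9 is the central carbon of the chain: it carries a methyl group, a double bond to the methylene end, and the hydrogen H9. Which bonds change, and between which atoms? C9-H9 breaks, and H9-N3 forms. C5-N3 breaks, and C9-C5 forms. Where do these four changes meet? At the saddle point, C5, N3, H9 and C9 are the reacting atoms, and they form a ring of four atoms. What does the right side hold? C5 now bears C9 along with its imino nitrogen and its amino group, and C9 bears C5 along with the methyl group and the methylene end. N3, with the former H9 as its third hydrogen, is ammonia. In this class two molecules meet at the saddle point; level, geometries and harmonic frequencies: B3LYP-D3(BJ)/def2-SVP, gas phase; both barriers count from the separated molecules. Zero-point energy is what a molecule's vibrations keep at absolute zero; a barrier takes in its change from starting point to saddle point. This step's barrier goes from 74.2 kcal/mol in electronic energy to 72.5 kcal/mol with zero-point energy: by -1.7 kcal/mol. 130 steps of the class are counted: their median correction is -1.6 kcal/mol, and four of five run from -2.6 kcal/mol to -0.4 kcal/mol; this step's correction lies inside that range. With only the electronic barrier of a further step in hand: take off 1.6 kcal/mol, keep 1.2 kcal/mol as margin; at least four of five counted steps lay inside. Here: 72.6 kcal/mol with the median correction, 72.5 kcal/mol by the calculation: 0.1 kcal/mol apart, inside the margin.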